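`CN1CC[C@H]2CCC[C@@H](OC(=O)c3cc[c:1]([I:2])cc3)[C@@H]2C1.[Cu:4]<-1([N:3]2CCCC2=O)<-[n]2ccccc2-c2[n]1cccc2`

Next to copper Cu4 sit the groups to read first in this drawing: `CN1CC[C@H]2CCC[C@@H](OC(=O)c3cc[c:1]([I:2])cc3)[C@@H]2C1.[Cu:4]<-1([N:3]2CCCC2=O)<-[n]2ccccc2-c2[n]1cccc2>>[Cu:4]<-1([N:3]2C(=O)CCC2)(<-[n]2c(cccc2)-c2cccc[n]12)([I:2])[c:1]1ccc(C(O[C@@H]2CCC[C@@H]3CCN(C)C[C@H]32)=O)cc1`. In the starting complex Cu4 bears bipyridine and a deprotonated pyrrolidinone. The pyrrolidinone holds the metal through its ring nitrogen N3, and the pyridine rings of the bipyridine hold it through their nitrogens. The partner is an aryl iodide, with iodine I2 on carbon C1 of a benzene ring and an ester para to C1; the alcohol part of that ester is a bicyclic amine with a methyl group on its nitrogen. The step is the cleavage of an aryl-halogen bond at a neutral copper complex, an oxidative addition. As drawn, Cu4-C1 and Cu4-I2 form, and C1-I2 breaks. The origin of both energies and geometries is a neural network potential, OrbMol v2. At the start the two molecules make up one complex. The aryl halide is not yet bound to Cu4 at the start, and its approach is part of the climb.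

The forecaster had the structures, the type of step, the method and a remark on the start, but no number. The forecaster read the start as an electron-rich monovalent copper centre, whose anionic nitrogen N3 pushed up the filled metal orbitals and favoured donation into the antibonding orbital of C1-I2. The ester, it reasoned, would help by stabilising the negative charge building on the ring and the iodide, while the remote bicyclic amine would stay a spectator, apart from some dispersion contact that might deepen the starting minimum a little. Copper still resisted the trivalent state, its electrons being tightly held, and the forecaster therefore looked for a substantial barrier, though the weak bond to iodine and the activated ring kept that barrier out of the top range. The forecaster judged that the gas phase offered nothing to stabilise the charge separation at the saddle, and that the start was already a stabilised side-by-side complex, which together kept the number from being low. The crowded trivalent product gained strong bonds to C1 and I2 but lost C1-I2 and paid for oxidising copper, which made the step moderately uphill in the forecaster's view. From an uphill step it expected a late saddle, with Cu4-C1 almost formed and C1-I2 well stretched in a triangular arrangement of Cu4, C1 and I2.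

OrbMol v2 approximates ωB97M-V/def2-TZVPD; a small network taught at that level on similar steps corrected the electronic energies. All three points were computed with paired spins, as a singlet. How tall is the climb? The zero is the starting minimum, with gas-phase electronic energy. The step climbs over a barrier of 25.9 kcal/mol. One arrangement and conformer of the partners was followed, and a lower one is not ruled out. For the barrier the guess stood at 24.0 kcal/mol, 1.9 kcal/mol too low. What does the whole step cost? Counted from the start, the final form is 20.8 kcal/mol higher. The guess of 8.0 kcal/mol for end minus start ended up 12.8 kcal/mol too low. The calculation gives 5.1 kcal/mol for the reverse step. The electronic energies hold no zero-point energy. What happens to the bond that breaks? C1-I2 runs from 2.09 Å through 2.43 Å at the top of the barrier to 3.05 Å. The guess of 2.42 Å for C1-I2 in the transition structure lay 0.01 Å too short. And the bonds that form? Cu4-C1 passes from 2.05 Å at the top of the barrier to 1.90 Å in the final form. On Cu4-C1 in the transition structure the forecaster offered 1.98 Å, which is 0.07 Å too short. Cu4-I2 is 2.53 Å at the top of the barrier and 2.49 Å in the final form. What of the angles at the metal? The angle C1-Cu4-I2 is 63° at the top of the barrier and 87° in the final form. At the top of the barrier the angle N3-Cu4-C1 is 91°, in the final form 83°. And the pyrrolidinone nitrogen? Cu4-N3 is 1.97 Å at the top of the barrier and 1.89 Å in the final form. Only this one step of the cycle was computed. At the end of this step one nitrogen of the chelating ligand is held only loosely by copper.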